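`C[C:7]1=[CH:1][CH2:6][S:2](=O)(=O)[CH2:4][CH:9]=[C:10]1C(F)F>>C/[C:7]([CH:1]=[CH2:6])=[C:10](\C(F)F)[CH:9]=[CH2:4].O=[S:2]=O`

`C[C:7]1=[CH:1][CH2:6][S:2](=O)(=O)[CH2:4][CH:9]=[C:10]1C>>C/[C:7]([CH:1]=[CH2:6])=[C:10](\C)[CH:9]=[CH2:4].O=[S:2]=O`

The two reactions shown share their class: either one, taken from left to right as drawn, is a cheletropic loss of sulfur dioxide from a 2,7-dihydrothiepine 1,1-dioxide to a hexa-1,3,5-triene whose middle double bond is cis along the chain.

The two members differ at one position: C10 carries a difluoromethyl group in the difluoromethyl member and a methyl group in the methyl member. On the left-hand side of each reaction stands one molecule, a ring of seven atoms: six carbons and one sulfur, the sulfur carrying two oxygens. On the right-hand side stand two molecules, an open-chain triene and sulfur dioxide. The same bonds change in both members. C6-S2 and C4-S2 break, and S2 with its two oxygens stands apart from the carbon chain on the right-hand side. C6-C1, C7-C10 and C9-C4 each rise to a double bond, while C1-C7 and C10-C9 each drop to a single bond. C6 and C4 are the two ends of the triene's chain. On both sides the changed group sits on C10, an atom whose bonds change: C10 is an end of C7-C10 and of C10-C9. C9 links C10 to C4, an end of one of the two broken bonds.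

Reactants and products keep their gas-phase structures, and the solvent model is applied to these in a single-point calculation; only the medium changes; the reaction energies stay electronic and at B3LYP-D3(BJ)/def2-SVP; both reaction energies are defined alike: the difference between the separate, relaxed molecules of the two sides, with the left-hand side subtracted; two reaction energies within 1.0 kcal/mol of each other are too close to call; otherwise the more negative one is named as the lower.

The reaction energies in the gas phase are 18.0 kcal/mol (the difluoromethyl member) and 16.4 kcal/mol (the methyl member); the methyl member's reaction energy is the lower of the two, by 1.6 kcal/mol.

The difluoromethyl member has a reaction energy of 19.6 kcal/mol in a conductor-like polarizable continuum model of toluene, the methyl member one of 18.2 kcal/mol; the methyl member's reaction energy is the lower of the two, by 1.4 kcal/mol.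

The difference, the methyl member's reaction energy less the difluoromethyl member's, is itself a reaction energy: that of a formal exchange, the methyl member's reaction run forwards and the difluoromethyl member's run backwards.

The difluoromethyl member's reaction energy shifts by +1.6 kcal/mol between the gas phase and the conductor-like model of toluene; the methyl member's shifts by +1.8 kcal/mol; that takes the difference from -1.6 kcal/mol to -1.4 kcal/mol: a change of 0.2 kcal/mol.

Within the class (128 counted pairs from 92 reactions), one reaction energy shifts by 1.6 kcal/mol and a pair's difference by 0.2 kcal/mol (median sizes); in eight pairs out of ten the difference changes by 0.4 kcal/mol at most; of 82 pairs with a lower member in the gas phase, that member is still the lower in the conductor-like model of toluene in 75, the other one in none, and the call is too close in 7; this pair is part of that count.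

For one more pair from the class, the difference in the gas phase serves as the estimate in the conductor-like model of toluene, to within 0.4 kcal/mol eight times out of ten; of the 82 ranked pairs the ranking survives in 75; one reaction energy alone shifts by 1.6 kcal/mol in the median, at least double the 0.2 kcal/mol of a difference; what is measured is the change of medium, not the error of the continuum model.

The rule, applied to this pair, misses by 0.2 kcal/mol, within the 0.4 kcal/mol allowed; in the gas phase as in the conductor-like model of toluene, the lower reaction energy belongs to the methyl member.

How often such an estimate holds was counted on some computed cases of the class; for further cases it may hold less often.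

With the geometries unchanged, a better level, ωB97M-V/def2-TZVP, gives gas-phase reaction energies of +26.3 kcal/mol for the difluoromethyl member and +25.1 kcal/mol for the methyl member.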